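Let us put `O[C@H:4]1[CH2:3][C@H:9]2C[C@H:1]21` on the board and read what sits where. C4 carries the hydroxyl group and is bonded to the methylene carbon C3 on one side and to C1 on the other. C1 and C9 are the two carbons shared by both rings, and an unlabelled methylene group bridges them to make the three-membered ring. The four labelled carbons make up the other ring. The product is the open chain `O/[CH:4]=[CH:1]/C[CH:9]=[CH2:3]`. To get there, C4-C3 breaks and C9-C1 breaks. In exchange, C4-C1 rises to a double bond that bears the hydroxyl group, and C3-C9 rises to a double bond at the chain end. The reacting atoms form a ring of four atoms at the transition state.

What would one expect from the drawing alone? The forecaster reasoned that a small bicycle could not reach a clean closed-shell geometry for this fragmentation, so it expected a homolysis that continues into a scission of the neighbouring bond. The forecaster judged C9-C1 to be the weakest bond, since it belongs to the three-membered ring and both of its carbons could bear radical character. Spin at C1 should then drive the cleavage of C4-C3, and the electron left on C3 would pair with the one on C9. The forecaster expected C9-C1 to change before C4-C3, with a flat diradical-like stretch behind the transition state, and that the profile would run in two stages. The barrier should resemble that of opening a fused three-membered ring, eased somewhat by the substituent. The transition state should sit midway between the two ends.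

Now we walk the path. Two conventions come with us: by bond order is meant the Wiberg bond order in the IAO basis, and unless something else is named, an energy here is an electronic energy at B3LYP-D3(BJ)/def2-SVP in the gas phase, and a barrier is counted from the minimum at the reactant end of the path.

We look at the two breaking bonds near the start of the stretch: at 5% of the stretch of the path in which the bonds change the electronic energy at B3LYP-D3(BJ)/def2-SVP in the gas phase is 16.9 kcal/mol above the minimum at the reactant end of the path, with C4-C3 at 1.61 Å (bond order 0.94), C9-C1 at 1.73 Å (0.84).

Next we want the top of the profile, with the same two bonds in view. The calculation gives that the transition state comes at 54% of the stretch of the path in which the bonds change. There, at 54% of the stretch of the path in which the bonds change the electronic energy at B3LYP-D3(BJ)/def2-SVP in the gas phase is 46.0 kcal/mol above the minimum at the reactant end of the path, with C4-C3 at 2.01 Å (bond order 0.52), C9-C1 at 2.10 Å (0.46). On how the two bonds stand against each other at that point, C9-C1 and C4-C3 are about equally far along at the transition state.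

How high is the climb? The calculation gives a barrier of 46.0 kcal/mol in electronic energy above the minimum at the reactant end of the path at B3LYP-D3(BJ)/def2-SVP in the gas phase. Single points on the same geometries give a barrier of 51.3 kcal/mol in electronic energy above the minimum at the reactant end of the path at ωB97M-V/def2-TZVP//B3LYP-D3(BJ)/def2-SVP in the gas phase. On the height, the blind forecast of 52.0 kcal/mol for the barrier in electronic energy above the minimum at the reactant end of the path at B3LYP-D3(BJ)/def2-SVP in the gas phase came out 6.0 kcal/mol too high.

Where along the bond changes does the top sit? Here the blind forecast that the transition state would be central holds: judged by how far the bond changes have come, the transition state is central.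

On the sequence, the forecast that C9-C1 would change before C4-C3 along the path has the numbers leaning in its favour: they put C9-C1 slightly ahead, though not by enough on every measure for a firm call.

And on the form of the profile, the forecast that the path would run in two stages does not hold: the path has a single stage.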